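What can be read off the drawings, and what has to be asked of a calculation? Start with the drawings. The one partner, `C=CC[N+:9](=[CH2:7])[O-:3]`, carries a methylene end C7 doubly bonded to the positively charged N9, which also holds the negatively charged O3 and an allyl group. The other partner, `C[C:8]([N+](=O)[O-])=[CH2:2]`, is an alkene whose C2 is an unsubstituted methylene end and whose C8 bears both a methyl group and a nitro group. The product is `C=CC[N:9]1[CH2:7][CH2:2][C@:8](C)([N+](=O)[O-])[O:3]1`. In it C7 is joined to C2 and O3 is joined to C8, so a ring of five atoms has closed, holding O3, N9, C7, C2 and C8. Two bonds form: C7-C2 is a new bond, and O3-C8 is a new bond. As drawn, C7-N9 drops to a single bond, and C2-C8 drops to a single bond as well. The methyl and nitro groups end up on the ring carbon next to the ring oxygen. The reacting atoms form a ring of five atoms at the transition state, and the arrangement there is exo.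

The drawings stop at that. How high is the climb? Where on the path does its top lie? Do the two new bonds close in step, or does one of them run in front? Each of these needs a number.

Two conventions have to be settled for any number to mean something. For the energies, energies are given in electronic energy at B3LYP-D3(BJ)/def2-SVP in the gas phase, unless something else is named, and a barrier is counted from the complex of the two partners. For the bonds, the bond orders are of Wiberg's kind, in the IAO basis.

Now walk the path from the reactant end, and look on the way up at the two gaps that have to close, carbon to carbon and oxygen to carbon. The calculation finds that at 25% of the stretch of the path in which the bonds change the electronic energy at B3LYP-D3(BJ)/def2-SVP in the gas phase is 7.5 kcal/mol above the complex of the two partners, with C7-C2 at 2.29 Å (bond order 0.24), O3-C8 at 2.35 Å (0.15).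

Where is the top? According to the computed path, the transition state comes at 39% of the stretch of the path in which the bonds change. The height there is a 9.4 kcal/mol barrier in electronic energy above the complex of the two partners at B3LYP-D3(BJ)/def2-SVP in the gas phase. How does a second method see the same geometry? It returns a 13.3 kcal/mol barrier in electronic energy above the complex of the two partners at ωB97M-V/def2-TZVP//B3LYP-D3(BJ)/def2-SVP in the gas phase.

What stands beyond the top? The same two gaps are the thing to watch, along with the energy. In the calculation, at 49% of the stretch of the path in which the bonds change the electronic energy at B3LYP-D3(BJ)/def2-SVP in the gas phase is 7.6 kcal/mol above the complex of the two partners, with C7-C2 at 1.91 Å (bond order 0.63), O3-C8 at 2.16 Å (0.36).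

That leaves the question of sequence, which has to be judged over the whole stretch and not at one place. On this matter, along the path O3-C8 lags behind C7-C2.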